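A: Start with the ring as drawn, `C[C:5]1(N)[NH:7][NH:6][CH2:1][CH2:3]1`. C5 carries a methyl group and an amino group, and it sits between N7 and the methylene carbon C3. N7 and N6 each bear one hydrogen and are joined to each other. C1 is a methylene carbon between N6 and C3.

B: And the products?

A: `[H]/[N:7]=[NH+:6]/[CH2-:1]` and `C[C:5](N)=[CH2:3]`. Two ring bonds go: C3-C1 breaks and C5-N7 breaks. The three-atom fragment keeps C1, N6 and N7, drawn with a negative formal charge on C1 and a positive one on N6, and N6-N7 rises to a double bond. The other fragment keeps C3 and C5 with the methyl and amino groups, and C5-C3 rises to a double bond.

B: Which atoms take part at the saddle point?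

A: C1, C3, C5, N7 and N6; there the reacting atoms form a ring of five.

B: Then the questions. How high is the climb, and how does that number move when the saddle point and the minima on both sides are kept and only the level changes?

A: The convention comes before any number: unless something else is named, an energy here is an electronic energy at B3LYP-D3(BJ)/def2-SVP in the gas phase, and a barrier is counted from the minimum at the reactant end of the path. For the step itself the calculation gives a 52.3 kcal/mol barrier in electronic energy above the minimum at the reactant end of the path at B3LYP-D3(BJ)/def2-SVP in the gas phase.

B: And the energy between the two ends?

A: The calculation gives a reaction energy in electronic energy between the minima at the two ends of the path at B3LYP-D3(BJ)/def2-SVP in the gas phase that comes to 34.5 kcal/mol.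

B: Now take the dispersion term away.

A: That single point yields a 53.0 kcal/mol barrier in electronic energy above the minimum at the reactant end of the path at B3LYP/def2-SVP//B3LYP-D3(BJ)/def2-SVP in the gas phase. According to the calculation, at B3LYP-D3(BJ)/def2-SVP, in electronic energy, the D3(BJ) dispersion term moves the barrier, counted from the minimum at the reactant end of the path, by 0.7 kcal/mol, which counts as about the same. For the two ends it yields a reaction energy in electronic energy between the minima at the two ends of the path at B3LYP/def2-SVP//B3LYP-D3(BJ)/def2-SVP in the gas phase that comes to 32.0 kcal/mol.

B: Then the remaining level.

A: There the calculation gives a 61.3 kcal/mol barrier in electronic energy above the minimum at the reactant end of the path at ωB97M-V/def2-TZVP//B3LYP-D3(BJ)/def2-SVP in the gas phase. For the two ends it gives a reaction energy in electronic energy between the minima at the two ends of the path at ωB97M-V/def2-TZVP//B3LYP-D3(BJ)/def2-SVP in the gas phase that comes to 43.6 kcal/mol.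

B: What is the shift in the barrier against the geometry's own level?

A: By the calculation, going from B3LYP-D3(BJ)/def2-SVP to ωB97M-V/def2-TZVP//B3LYP-D3(BJ)/def2-SVP, in electronic energy in the gas phase, raises the barrier, counted from the minimum at the reactant end of the path, by 9.0 kcal/mol.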